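`CC(=O)/[CH:7]=[S+:9]/[O-:2].C[C:4]#[C:3]Br`

The bonds to make are C7-C4 and O2-C3, in the reaction `CC(=O)/[CH:7]=[S+:9]/[O-:2].C[C:4]#[C:3]Br>>CC(=O)[C@H:7]1[S:9][O:2][C:3](Br)=[C:4]1C`. No bond is drawn as breaking. In the drawing, C7-S9 drops to a single bond and C4-C3 drops to a double bond. As drawn, from left to right, this step is a 1,3-dipolar cycloaddition of a sulfine (a thiocarbonyl oxide) to an alkyne. This sulfine has two forms, and this step starts from the one with the larger group on carbon across from the oxygen; its barrier and reaction energy count from that form alone.

Who brings what to the new bonds? Partner A is `CC(=O)/[CH:7]=[S+:9]/[O-:2]`, which bears O2, C7 and S9, and partner B is `C[C:4]#[C:3]Br`, which bears C3 and C4. In partner A, C7 carries a hydrogen and the carbonyl group, S9 has a formal positive charge and O2 a formal negative charge. In partner B, C4 carries a methyl group and C3 a bromine. The product `CC(=O)[C@H]1SOC(Br)=C1C` is a ring of five atoms, and the bromine stays on the carbon bonded to oxygen.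

Do the two new bonds grow in one stretch of the path, or does an intermediate stand between them? In the calculation, the path runs in one stage.

How long are the new bonds at the saddle point? The optimised structure has lengths of 2.29 Å for C7-C4 and 2.14 Å for O2-C3 at the transition state. The product end has C7-C4 at 1.52 Å at the product end of the path and O2-C3 at 1.35 Å. This saddle point has a single imaginary frequency of 418i cm-1, and in that motion C7-C4 makes up 49% of the stretching of the two forming bonds in the imaginary mode, while O2-C3 makes up 51% of the stretching of the two forming bonds in the imaginary mode.

Now the electronic picture, where by bond order is meant the Wiberg bond order in the IAO basis, by charge the IAO charge, at B3LYP-D3(BJ)/def2-SVP. How far has each new bond come? The bond order of C7-C4 at the transition state, 0.30, and that of O2-C3, 0.29, are about the same. On average the two forming bonds stand at 29% of their change in bond order at the transition state, and the transition state is early. Among the bonds already present, the calculation finds C7-S9 with a bond order of 1.31 at the transition state, C4-C3 with a bond order of 2.39 and S9-O2 with a bond order of 1.18.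

Which partner gives electrons? Here partner B has given up 0.07 e of charge at the transition state, and partner A has taken up 0.07 e of charge at the transition state. At the oxygen end of the new ring, the charge runs from -0.73 e on O2 at the reactant end of the path to -0.66 e on O2 at the transition state. On the carbon that meets it, the charge runs from -0.23 e on C3 at the reactant end of the path to -0.12 e on C3 at the transition state.

How high is the barrier? For the energies, here the level is ωB97M-V/def2-TZVP//B3LYP-D3(BJ)/def2-SVP in the gas phase, energies are told in electronic energy and a barrier is measured from the complex of the two partners, save where something else is named. The calculation gives a barrier of 29.6 kcal/mol in electronic energy above the complex of the two partners at ωB97M-V/def2-TZVP//B3LYP-D3(BJ)/def2-SVP in the gas phase.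

What does it cost to bend each partner into shape? The electronic distortion energy of partner B at B3LYP-D3(BJ)/def2-SVP in the gas phase, 13.5 kcal/mol, is larger than that of partner A, 11.5 kcal/mol. Against that cost stands an electronic interaction energy of -11.6 kcal/mol between the two distorted partners at the transition state at B3LYP-D3(BJ)/def2-SVP in the gas phase.

Where does the step end? The path ends with a reaction energy that comes to -50.0 kcal/mol in electronic energy between the minima at the two ends of the path at ωB97M-V/def2-TZVP//B3LYP-D3(BJ)/def2-SVP in the gas phase.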